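Let us put the pair on the board and read it as drawn. The 3-pyridyl member is `CC[N:6]=[N+:7]=[N-:9].c1cncc(C[C:1]#[CH:3])c1>>CC[n:6]1[n:7][n:9][c:1](Cc2cccnc2)[cH:3]1`, and the trifluoromethoxy member is `CC[N:6]=[N+:7]=[N-:9].FC(F)(F)OC[C:1]#[CH:3]>>CC[n:6]1[n:7][n:9][c:1](COC(F)(F)F)[cH:3]1`. Ethyl azide is the same partner in both, with the ethyl group on N6. In the alkyne, C3 carries its hydrogen and C1 carries a methylene. Two bonds form, N6-C3 and N9-C1. The methylene is the last atom the two alkynes share, and beyond it stands a 3-pyridyl ring in one and a trifluoromethoxy group in the other. We see neither group on an atom that gains a bond: each stands on the methylene next to one.

The forecaster reasoned that each group would reach C1 and C3 only through the methylene, by induction. It argued that the azide's occupied orbital would feed the alkyne's empty orbital, and that lowering that empty orbital would speed the reaction. The trifluoromethoxy group was thought to pull density away from C1 and C3 even across the methylene. The 3-pyridyl ring was thought to withdraw only mildly, with its ring nitrogen too remote from the reacting atoms to engage the azide. The forecaster concluded that the trifluoromethoxy member should have the lower barrier, by the small margin of a purely inductive activation of the alkyne.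

What follows is electronic energy at ωB97M-V/def2-TZVP on geometries from B3LYP-D3(BJ)/def2-SVP in the gas phase, with each barrier counted from the separated molecules, wherever nothing else is named. The blind forecast that the trifluoromethoxy member would have the lower barrier holds: the barrier in electronic energy above the separated molecules at ωB97M-V/def2-TZVP//B3LYP-D3(BJ)/def2-SVP in the gas phase for the 3-pyridyl member, 19.6 kcal/mol, is higher than that for the trifluoromethoxy member, 16.6 kcal/mol. As to the size, the blind forecast of 1.2 kcal/mol for the gap by which the trifluoromethoxy member would lie below the other, both barriers taken in electronic energy above the separated molecules at ωB97M-V/def2-TZVP//B3LYP-D3(BJ)/def2-SVP in the gas phase, came out 1.8 kcal/mol too small, which counts as a hit. Stated as one change of group, the barrier in electronic energy above the separated molecules at ωB97M-V/def2-TZVP//B3LYP-D3(BJ)/def2-SVP in the gas phase of the 3-pyridyl member lies 3.0 kcal/mol above that of the trifluoromethoxy member.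

Now we turn to the two saddle points, where the reacting atoms form a ring of five atoms. Before we talk of progress along a bond, one convention goes on the board: bond orders are Wiberg bond orders in the IAO basis, at B3LYP-D3(BJ)/def2-SVP. The group hangs from the methylene on C1. The bond to ask about next is N9-C1. In the optimised structures, N9-C1 at the transition state of the trifluoromethoxy member, 2.26 Å, is longer than that bond at the transition state of the 3-pyridyl member, 2.21 Å.

N6-C3 comes then, along with the progress of both bonds. The two members are about the same in the N6-C3 distance, the share of its change in bond order that N6-C3 has made and the share of its change in bond order that N9-C1 has made, all at the transition state. Now we take each member by itself. For the trifluoromethoxy member, N6-C3 at the transition state of the trifluoromethoxy member, 2.14 Å, is shorter than N9-C1, 2.26 Å, and N6-C3 and N9-C1 are about equally far along at the transition state of the trifluoromethoxy member. For the 3-pyridyl member, N6-C3 at the transition state of the 3-pyridyl member, 2.17 Å, is shorter than N9-C1, 2.21 Å, and N6-C3 and N9-C1 are about equally far along at the transition state of the 3-pyridyl member. As for the place of the saddle point on the path, the transition state is early in both members.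

The step ends at the triazoles we drew at the start, and in the calculation the reaction energy in electronic energy between the separate, relaxed molecules of the two sides at ωB97M-V/def2-TZVP//B3LYP-D3(BJ)/def2-SVP in the gas phase for the 3-pyridyl member, -76.5 kcal/mol, is higher than that for the trifluoromethoxy member, -78.7 kcal/mol. One line remains for the board, the barriers computed at the geometry's own method: the barrier in electronic energy above the separated molecules at B3LYP-D3(BJ)/def2-SVP in the gas phase for the trifluoromethoxy member, 11.1 kcal/mol, is lower than that for the 3-pyridyl member, 14.1 kcal/mol.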